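Question: how high is the barrier for the ring closure between `[CH2:8]=[N+:7]([O-:3])C1CC1` and `[CH:2]#[C:1]COC`, how long are the two new bonds at the saddle point, and where on the path does that saddle point lie?

The forecaster could see the two drawn molecules, the product `COC[C:1]1=[CH:2][CH2:8][N:7](C2CC2)[O:3]1`, the list of bonds that change, and the method and medium that were asked for. It could see no energy, no length and no bond order. The drawings say this much. Partner A is `[CH2:8]=[N+:7]([O-:3])C1CC1`, which bears O3, N7 and C8, and partner B is `[CH:2]#[C:1]COC`, which bears C1 and C2. C8 is a methylene carbon doubly bonded to N7, which carries the cyclopropyl ring and the formal positive charge. O3 carries the formal negative charge. C2 is the end of the triple bond that bears only hydrogen, and C1 bears the methoxymethyl group. C8-C2 forms and O3-C1 forms, so a ring closes.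

On the barrier, the forecaster reasoned that the methoxymethyl group would help the triple bond only weakly. It thought that the cyclopropyl group on nitrogen would change the picture only slightly. The forecaster argued that bending the linear alkyne should cost something on the way up. From this it expected a barrier in the range it judged usual for additions of this kind.

On the geometry, the forecaster mistook C8 for the nucleophilic end of its molecule, which in a nitrone is the oxygen, and pictured C2 as the electrophilic end of the alkyne. It therefore expected the carbon-carbon contact to be the tighter of the two at the saddle point. The oxygen-carbon contact was expected to be the longer one, since the forecaster thought the substituent on C1 would hold it back. Both distances should still stand clearly above the final bond lengths, the forecaster reasoned, and the reaction should release energy. The forecaster concluded that the saddle point would come early.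

Now to the calculation, geometry before energy. The path runs in one stage, and the reacting atoms form a ring of five atoms at the saddle point, which is marked by a single imaginary frequency of 406i cm-1. The optimised saddle point has C8-C2 at 2.12 Å at the transition state, against C8-C2 at 1.51 Å at the product end of the path. On this carbon-carbon distance, the blind forecast of 2.20 Å for C8-C2 at the transition state is 0.08 Å longer than the calculated value and counts as a hit. The second contact is found with O3-C1 at 2.19 Å, and it ends as O3-C1 at 1.37 Å at the product end of the path. The blind forecast of 2.30 Å for O3-C1 at the transition state is 0.11 Å longer than the calculated value and counts as a hit.

The next question is how far the bonding has come, and one convention is needed for it: by bond order is meant the Wiberg bond order in the IAO basis, by charge the IAO charge, at B3LYP-D3(BJ)/def2-SVP. The two contacts carry a C8-C2 bond order of 0.38 at the transition state and an O3-C1 bond order of 0.27. Within the two molecules the computed values are a C8-N7 bond order of 1.37, a C2-C1 bond order of 2.48 and an N7-O3 bond order of 1.24. Expressed as progress, the two forming bonds have made 31% of their change in bond order on average. As to the place of the saddle point on the path, the blind forecast that the transition state would be early holds: the transition state is early.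

Last comes the energy, with its convention stated once: the level is ωB97X-D/def2-TZVP//B3LYP-D3(BJ)/def2-SVP in the gas phase and the energies are given in electronic energy, unless something else is named; a barrier is counted from the separated molecules. The other end of the path lies at a -51.1 kcal/mol reaction energy in electronic energy between the separate, relaxed molecules of the two sides at ωB97X-D/def2-TZVP//B3LYP-D3(BJ)/def2-SVP in the gas phase. At the level of the geometry the climb can be taken apart: the 12.2 kcal/mol of electronic energy to distort partner A, the 9.2 kcal/mol of electronic energy to distort partner B and the electronic interaction energy of -14.8 kcal/mol between them add up to the barrier of 6.6 kcal/mol in electronic energy above the separated molecules at B3LYP-D3(BJ)/def2-SVP in the gas phase. For the level that was asked about, the computed result is a barrier of 13.2 kcal/mol in electronic energy above the separated molecules at ωB97X-D/def2-TZVP//B3LYP-D3(BJ)/def2-SVP in the gas phase. Set against this value, the blind forecast of 15.0 kcal/mol for the barrier in electronic energy above the separated molecules at ωB97X-D/def2-TZVP//B3LYP-D3(BJ)/def2-SVP in the gas phase lies 1.8 kcal/mol over the calculated value and counts as a hit.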